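`COC(=O)[C:7](=[CH2:8])/[CH:6]=[CH:9]/COC/[CH:3]=[CH:2]/Cl`

I need two new bonds, C8-C2 and C9-C3, and this is the step that makes them: `COC(=O)[C:7](=[CH2:8])/[CH:6]=[CH:9]/COC/[CH:3]=[CH:2]/Cl>>COC(=O)[C:7]1=[CH:6][C@H:9]2COC[C@@H:3]2[C@@H:2](Cl)[CH2:8]1`. The step drawn here, read from left to right, is an intramolecular Diels-Alder reaction.

Now I go through the drawing atom by atom. C8, C7, C6 and C9 make up the diene. C8 is a methylene end. C7 carries the ester group. C3 and C2 hold the other double bond, and C2 carries the chlorine. C9 and C3 are tied to each other by a chain of two methylene groups with an oxygen in the middle. Diene and double bond sit in one molecule.

Next, the bookkeeping. C8-C7 drops to a single bond. C6-C9 drops to a single bond. C2-C3 drops to a single bond. C7-C6 rises to a double bond. No atom is cut off from a neighbour it holds on the left.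

I count the rings on the right. There is a six-membered carbon ring, fused to a five-membered ring that holds the oxygen. C9-C3 is the bond the two rings share, and C8-C2 closes the six-membered ring on the other side. C9, C3 and C2 are drawn with a defined configuration.

The drawing gives me no energies, so I walk the path from the reactant end. Energies are given in electronic energy at B3LYP-D3(BJ)/def2-SVP in the gas phase, unless something else is named, and a barrier is counted from the minimum at the reactant end of the path. Bond orders are Wiberg bond orders in the IAO basis. I watch the gaps C8-C2 and C9-C3. 4% into the stretch of the path in which the bonds change, the electronic energy at B3LYP-D3(BJ)/def2-SVP in the gas phase stands at 13.8 kcal/mol above the minimum at the reactant end of the path; C8-C2 is 2.78 Å long (bond order 0.05), C9-C3 is 2.59 Å long (0.06).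

Where does the transition state lie? The transition state lies at 44% of the stretch of the path in which the bonds change. What do C8-C2 and C9-C3 look like at that place? 44% into the stretch of the path in which the bonds change, the electronic energy at B3LYP-D3(BJ)/def2-SVP in the gas phase stands at 22.3 kcal/mol above the minimum at the reactant end of the path; C8-C2 is 2.30 Å long (bond order 0.33), C9-C3 is 2.22 Å long (0.31). Judged by how far the bond changes have come, the transition state is early. The ring fusion at this saddle point is trans.

How high is the climb? It comes out as a 22.3 kcal/mol barrier in electronic energy above the minimum at the reactant end of the path at B3LYP-D3(BJ)/def2-SVP in the gas phase. Beside it stands a 27.5 kcal/mol barrier in electronic energy above the minimum at the reactant end of the path at ωB97M-V/def2-TZVP//B3LYP-D3(BJ)/def2-SVP in the gas phase.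

Do C8-C2 and C9-C3 change one after the other, or together? Along the path C8-C2 and C9-C3 change together. In numbers, C8-C2 reaches half of its change at 54% of the stretch of the path in which the bonds change, and C9-C3 reaches half of its change at 56% of that stretch. The path runs in one stage.

I turn to C8-C2 and C9-C3 at the close of the stretch. 100% into the stretch of the path in which the bonds change, the electronic energy at B3LYP-D3(BJ)/def2-SVP in the gas phase stands at 22.4 kcal/mol below the minimum at the reactant end of the path; C8-C2 is 1.64 Å long (bond order 0.96), C9-C3 is 1.65 Å long (0.90). The point at 100% of that stretch is not the path's end: its energy stands 14.8 kcal/mol above the minimum at the product end of the path. The step has a -37.2 kcal/mol reaction energy in electronic energy between the minima at the two ends of the path at B3LYP-D3(BJ)/def2-SVP in the gas phase.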